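`C[Si](C)(C)C[N+:5]([BH3-:3])=[CH2:2]`

How does H3 get from boron to carbon in this adduct, and how high is the barrier on the way?

Good question. Let us take it slowly and begin at the reactant end of the path, where every bond is as drawn. The reaction, with labels on the reacting atoms, is `C[Si](C)(C)C[N+:5]([BH3-:3])=[CH2:2]>>C[Si](C)(C)C[N:5]([BH2:3])[CH3:2]`.

Read the left side atom by atom. N5 carries three substituents: the trimethylsilylmethyl group, B3 and C2, and it is joined to C2 by a double bond. The formal plus charge stands on N5 and the formal minus charge on B3. The two formal charges cancel, so the left side is neutral overall. Count the hydrogens on B3 with me: there are three, and one of them is named H3. C2 is a methylene end with two hydrogens of its own.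

Now the right side. The former H3 is bonded to C2, which is now part of a methyl group. B3 keeps two hydrogens, and neither N5 nor B3 carries a formal charge. The silicon atom and its three methyl groups are drawn alike on both sides, and so is the methylene link from silicon to N5. One bond forms and one breaks as drawn: H3-C2 forms and B3-H3 breaks. C2-N5 drops to a single bond. N5 stands between B3 and C2, so H3 moves from one neighbour of N5 to the other.

As drawn, from left to right, this step is a hydride shift from boron to carbon in the Lewis adduct of a borane and an imine. The step starts from the Lewis adduct of the borane and the imine, and the B-N bond stays; this calculation treats that adduct alone, in the gas phase.

To talk about the path we need two conventions. The level is B3LYP-D3(BJ)/def2-SVP in the gas phase and the energies are given in electronic energy, unless something else is named; a barrier is counted from the minimum at the reactant end of the path. Bond orders are Wiberg bond orders in the IAO basis. Three matters are open for us: where the transition state lies, how high it stands, and how the bonds at H3 look along the way.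

Where on the path does the transition state lie? The transition state comes at 7% of the stretch of the path in which the bonds change. Judged by how far the bond changes have come at the transition state, 8% on average (under 40% early, over 60% late), the transition state is early; the per cent of the stretch says where it lies on the way, which is another measure.

How high does it stand? The calculation gives a 31.7 kcal/mol barrier in electronic energy above the minimum at the reactant end of the path at B3LYP-D3(BJ)/def2-SVP in the gas phase. Right beside it stands a 29.8 kcal/mol barrier in electronic energy above the minimum at the reactant end of the path at ωB97M-V/def2-TZVP//B3LYP-D3(BJ)/def2-SVP in the gas phase. The path runs in one stage.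

How do the bonds H3-C2 and B3-H3 stand along the path? At 7% of the stretch of the path in which the bonds change the electronic energy at B3LYP-D3(BJ)/def2-SVP in the gas phase is 31.7 kcal/mol above the minimum at the reactant end of the path, with H3-C2 at 2.05 Å (bond order 0.07), B3-H3 at 1.25 Å (0.84). Stay with H3, B3 and C2, and move on to the next point. At 97% of that stretch the energy is 7.2 kcal/mol, with H3-C2 at 1.12 Å (bond order 0.89), B3-H3 at 2.01 Å (0.04).

At 97% of that stretch the path is not yet at its end: the energy there lies 33.4 kcal/mol above the minimum at the product end of the path. The step has a reaction energy in electronic energy between the minima at the two ends of the path at B3LYP-D3(BJ)/def2-SVP in the gas phase that comes to -26.2 kcal/mol.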